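`COC[C:8]1=[CH:9][CH2:2][N:5]=[N:6][C@H:4]1c1ccccc1>>COC/[C:8]([CH:9]=[CH2:2])=[CH:4]\c1ccccc1.[N:5]#[N:6]`

`F[C:8]1=[CH:9][CH2:2][N:5]=[N:6][C@H:4]1c1ccccc1>>F/[C:8]([CH:9]=[CH2:2])=[CH:4]\c1ccccc1.[N:5]#[N:6]`

The two reactions drawn here belong to one class: read from left to right, each is a retro-Diels-Alder loss of dinitrogen from a 3,6-dihydropyridazine to a diene.

What stays the same in the methoxymethyl member and the fluoro member is the reacting core. Each reactant is a six-membered ring with two adjacent nitrogen atoms. Going round it, C2 is a methylene carbon bonded to N5, N5 is doubly bonded to N6, N6 is bonded to C4, C4 is bonded to C8, C8 is doubly bonded to C9, and C9 is bonded to C2. C4 is a stereocentre that carries one hydrogen and a phenyl group. Two bonds break, C2-N5 and C4-N6. As drawn, C2-C9 rises to a double bond, C8-C4 rises to a double bond, and C9-C8 drops to a single bond. N5 and N6 remain bonded to each other and leave with a triple bond between them.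

The one group that differs stands on C8: a methoxymethyl group, attached through its methylene carbon, in the methoxymethyl member, and a fluorine atom in the fluoro member. C8 belongs to neither breaking bond. It is bonded directly to C4, one end of the breaking C4-N6 bond, and it keeps its group in the diene. The products of each reaction are dinitrogen and an open-chain diene, with C2 as its terminal methylene carbon and C4, bearing the phenyl group, at its other end.

A barrier means, for both members, the height above the reactant at its lowest located minimum; the barriers are told in electronic energy, in the gas phase; one set of geometries, from B3LYP-D3(BJ)/def2-SVP, serves both levels; no lower barrier is named where the two lie within 1.0 kcal/mol.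

At B3LYP/def2-SVP, the methoxymethyl member has a barrier of 8.0 kcal/mol and the fluoro member one of 5.5 kcal/mol; the gap is 2.5 kcal/mol, and the lower barrier is the fluoro member's.

At B3LYP-D3(BJ)/def2-SVP one finds a barrier of 7.7 kcal/mol for the methoxymethyl member and of 6.7 kcal/mol for the fluoro member: 1.0 kcal/mol apart, and so too close to call.

From B3LYP/def2-SVP to B3LYP-D3(BJ)/def2-SVP the methoxymethyl member's barrier moves by -0.3 kcal/mol and the fluoro member's by +1.2 kcal/mol; the gap, the fluoro member's barrier less the methoxymethyl member's, goes from -2.5 kcal/mol to -1.0 kcal/mol: a move of 1.5 kcal/mol.

Over 315 counted pairs, made of 253 reactions of this class, 0.4 kcal/mol is the median size of a barrier's move and 0.3 kcal/mol that of a gap's; eight of ten gaps move by 0.8 kcal/mol or less; among the 159 pairs with a called gap at B3LYP/def2-SVP the order is the same at B3LYP-D3(BJ)/def2-SVP for 128, the other way round for 1 and too close to call for 30; this pair is among those counted.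

As for a further pair of this class, carry the gap over from B3LYP/def2-SVP to B3LYP-D3(BJ)/def2-SVP unchanged and allow 0.8 kcal/mol, which covers eight cases of ten; a single barrier moves further, though by less than twice as much: 0.4 kcal/mol in the median against 0.3 kcal/mol; none of these numbers says how accurate either level is.

Worked on this pair: a move of 1.5 kcal/mol, beyond the 0.8 kcal/mol that eight of ten keep; and the order that is called at B3LYP/def2-SVP cannot be called at B3LYP-D3(BJ)/def2-SVP.

How often such an estimate holds was counted on some computed cases of the class; for further cases it may hold less often.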